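In `C[C:6](=[O:5])[C:1](c1cccnc1)=[C:3]=[O:4].CO[C:2]#[CH:7]>>CO[c:2]1[c:3](=[O:4])[c:1](-c2cccnc2)[c:6](C)[o:5][cH:7]1`, C6 bears a methyl group, C1 bears a pyridine ring bonded through the carbon beta to its nitrogen, C2 bears a methoxy group, and C7 bears one hydrogen. The step drawn here, read from left to right, is a [4+2] cycloaddition of an alpha-oxoketene with an alkyne to a 4H-pyran-4-one. In the ketene `C[C:6](=[O:5])[C:1](=[C:3]=[O:4])c1cccnc1`, O5 is the oxygen of an acetyl group on C1, and the ketene unit runs from C1 through C3 to O4. C1 is bonded to C6, to C3 and to the pyridine ring, and it carries no hydrogen. The atoms O5, C6, C1 and C3 make an open chain of four atoms, with a double bond at each end and a single bond between C6 and C1. The alkyne `[CH:7]#[C:2]OC` has a terminal carbon, C7, and an inner carbon, C2, which is linked through the ether oxygen to a methyl group. The two ends of the chain meet the two alkyne carbons. O5-C7 forms, and C3-C2 forms as the second new bond. In the same step, O5-C6 drops to a single bond, C1-C3 drops to a single bond, and C6-C1 rises to a double bond. C7-C2, a triple bond in the alkyne, is a double bond in the product. No atom leaves. The new ring has six members, with O5 as its one ring oxygen and C3 as a ring carbonyl carbon bearing O4, between the pyridine-bearing C1 and the methoxy-bearing C2.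

Gas phase, electronic energies, barriers from the separated molecules; the geometries come from B3LYP-D3(BJ)/def2-SVP. This step's barrier is 19.1 kcal/mol at B3LYP-D3(BJ)/def2-SVP and 22.6 kcal/mol at B3LYP-D3(BJ)/def2-TZVP: it moves by +3.5 kcal/mol. The class's own record, 127 steps computed alike: a median move of +3.4 kcal/mol, eight of ten from +2.9 kcal/mol to +4.1 kcal/mol: this step lies inside that span. In eight of ten or more of these steps the class's median, added to the barrier at B3LYP-D3(BJ)/def2-SVP, gave the barrier at B3LYP-D3(BJ)/def2-TZVP to within 0.7 kcal/mol: on a next step of the class computed alike allow for that much. For this step the sum is 22.5 kcal/mol and the barrier at B3LYP-D3(BJ)/def2-TZVP 22.6 kcal/mol: 0.1 kcal/mol apart, within the allowance; taken as it is, the barrier at B3LYP-D3(BJ)/def2-SVP misses that at B3LYP-D3(BJ)/def2-TZVP by 3.5 kcal/mol; this step is one of the 127 steps counted.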